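Two bonds have to break in `COC(=O)[C:10]1=[C:6](c2cccnc2)[N:3](C)[C:4](=[O:5])[C:9]1=[O:1]>>COC(=O)[C:10](/[C:6](c1cccnc1)=[N:3]/C)=[C:9]=[O:1].[C-:4]#[O+:5]`: N3-C4 and C4-C9. No two atoms that were apart become bonded. The five-membered ring of the reactant, `COC(=O)[C:10]1=[C:6](c2cccnc2)[N:3](C)[C:4](=[O:5])[C:9]1=[O:1]`, opens. C4 leaves with O5 as `[C-]#[O+]`, and what remains is `C/[N:3]=[C:6](/[C:10](=[C:9]=[O:1])C(=O)OC)c1cccnc1`. The methyl group stays on N3, the pyridine ring on C6 and the ester group on C10. Along the chain that remains, N3-C6 rises to a double bond, C10-C6 drops to a single bond and C9-C10 rises to a double bond; in the fragment that leaves, C4-O5 rises to a triple bond.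

The step drawn here, read from left to right, is a loss of carbon monoxide from a pyrrole-2,3-dione to an imidoylketene.

The drawing ends there. How high is the saddle point on this path, and how far does that height differ from level to level? What does the dispersion term do to it? How far apart in energy do the two sides lie?

The saddle point and the minima on both sides were optimised at B3LYP-D3(BJ)/def2-SVP, and every other level named here is a single point on those geometries. Unless something else is named, an energy here is an electronic energy at B3LYP-D3(BJ)/def2-SVP in the gas phase, and a barrier is counted from the reactant at its lowest located minimum.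

Start with the dispersion term. At B3LYP-D3(BJ)/def2-SVP, in electronic energy, the D3(BJ) dispersion term moves the barrier, counted from the reactant at its lowest located minimum, by 0.8 kcal/mol, which counts as about the same.

What does a change of basis set alone do to the barrier, with the dispersion-corrected B3LYP kept? Set against B3LYP-D3(BJ)/def2-SVP, B3LYP-D3(BJ)/def2-TZVP//B3LYP-D3(BJ)/def2-SVP lowers the barrier, counted from the reactant at its lowest located minimum, by 5.1 kcal/mol, both in electronic energy in the gas phase.

Three further levels remain, each with a functional of its own. Set against B3LYP-D3(BJ)/def2-SVP, M06-2X/def2-TZVP//B3LYP-D3(BJ)/def2-SVP lowers the barrier, counted from the reactant at its lowest located minimum, by 2.9 kcal/mol, both in electronic energy in the gas phase. Next, set against B3LYP-D3(BJ)/def2-SVP, PBE0-D3(BJ)/def2-SVP//B3LYP-D3(BJ)/def2-SVP raises the barrier, counted from the reactant at its lowest located minimum, by 7.6 kcal/mol, both in electronic energy in the gas phase. Then, set against B3LYP-D3(BJ)/def2-SVP, ωB97M-V/def2-TZVP//B3LYP-D3(BJ)/def2-SVP lowers the barrier, counted from the reactant at its lowest located minimum, by 3.0 kcal/mol, both in electronic energy in the gas phase.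

With the shifts told, what are the barriers themselves? On the geometries optimised at B3LYP-D3(BJ)/def2-SVP, the saddle point's and those of the minima on both sides, the barrier in electronic energy above the reactant at its lowest located minimum in the gas phase comes to 45.8 kcal/mol at B3LYP-D3(BJ)/def2-SVP, 46.6 kcal/mol at B3LYP/def2-SVP, 40.7 kcal/mol at B3LYP-D3(BJ)/def2-TZVP, 42.9 kcal/mol at M06-2X/def2-TZVP, 53.4 kcal/mol at PBE0-D3(BJ)/def2-SVP and 42.8 kcal/mol at ωB97M-V/def2-TZVP.

Now the two sides of the step, taken as separate molecules, in the same order of levels. The step comes with a reaction energy of 40.0 kcal/mol in electronic energy between the separate, relaxed molecules of the two sides at B3LYP-D3(BJ)/def2-SVP in the gas phase. Beside it stands a reaction energy of 35.9 kcal/mol in electronic energy between the separate, relaxed molecules of the two sides at B3LYP/def2-SVP//B3LYP-D3(BJ)/def2-SVP in the gas phase. Next comes a reaction energy of 30.8 kcal/mol in electronic energy between the separate, relaxed molecules of the two sides at B3LYP-D3(BJ)/def2-TZVP//B3LYP-D3(BJ)/def2-SVP in the gas phase, then a reaction energy of 29.1 kcal/mol in electronic energy between the separate, relaxed molecules of the two sides at M06-2X/def2-TZVP//B3LYP-D3(BJ)/def2-SVP in the gas phase. The series goes on with a reaction energy of 48.7 kcal/mol in electronic energy between the separate, relaxed molecules of the two sides at PBE0-D3(BJ)/def2-SVP//B3LYP-D3(BJ)/def2-SVP in the gas phase and closes with a reaction energy of 29.0 kcal/mol in electronic energy between the separate, relaxed molecules of the two sides at ωB97M-V/def2-TZVP//B3LYP-D3(BJ)/def2-SVP in the gas phase.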